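`CC[N+:1](=[CH2:9])[O-:5].CCN(C)[C:3]#[N:6]`

Which bonds have to be made and which undone between C9, N6, O5 and C3 in `CC[N+:1](=[CH2:9])[O-:5].CCN(C)[C:3]#[N:6]>>CCN(C)[C:3]1=[N:6][CH2:9][N:1](CC)[O:5]1`?

As drawn, from left to right, this step is a 1,3-dipolar cycloaddition of a nitrone to a nitrile.

What are the two molecules on the left? The nitrone is a chain of three atoms: the methylene carbon C9 is double-bonded to N1, and N1 is single-bonded to O5, with a formal positive charge on N1 and a formal negative charge on O5. The nitrile has C3 triple-bonded to N6.

Which bonds are new on the product side? Two: C9-N6 forms at the methylene end of the nitrone, and O5-C3 forms at its oxygen end.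

Which bonds are gone? No pair of bonded atoms on the left is parted. C9-N1 drops to a single bond, and N6-C3 drops to a double bond.

What stands on the right? One neutral molecule with a five-membered ring, in the order N1, C9, N6, C3, O5.

What sits at these atoms? N1 bears an ethyl group. C9 bears two hydrogens. C3 bears an amino nitrogen outside the ring, and that nitrogen carries one methyl and one ethyl group. N6 and O5 bear nothing beyond their ring neighbours.

Both levels are run on one set of geometries, from B3LYP-D3(BJ)/def2-SVP; the comparison is of electronic energies in the gas phase; by reaction energy is meant the difference between the separate, relaxed molecules of the two sides.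

At B3LYP-D3(BJ)/def2-SVP this step's reaction energy is -35.7 kcal/mol; at B3LYP-D3(BJ)/def2-TZVP it is -27.5 kcal/mol: the reaction energy shifts by +8.2 kcal/mol.

Among the 67 steps counted for this class, shifts run from +6.0 kcal/mol to +8.2 kcal/mol in eight cases of ten, with a median of +7.3 kcal/mol; this step is among those counted and lies at the upper end of that span.

With a further step of this class in hand, add 7.3 kcal/mol to the value at B3LYP-D3(BJ)/def2-SVP, and the result estimates its reaction energy at B3LYP-D3(BJ)/def2-TZVP, allowing 1.3 kcal/mol, as far as that span reaches from the median; the margin tells how well the one level can stand in for the other in this class, not how accurate either is.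

This step by the rule: -35.7 kcal/mol plus 7.3 kcal/mol comes to -28.4 kcal/mol; the value computed at B3LYP-D3(BJ)/def2-TZVP is -27.5 kcal/mol, 0.9 kcal/mol away, inside the margin.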